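The forecaster could see the drawn structures, the bonds that change, the level and the medium, and it could see no number of the calculation. The drawn step, with labels on the reacting atoms, is `C(O[C@@:6]([NH+:2]1CCCC1)(c1c(sc2c1[C@H](CCC2)C)NC(Nc1ccccc1)=S)[O-:5])C(F)(F)F.c1c[c:11]([nH:4]cc1)=[O:7]>>c1ccc(NC(Nc2sc3CCC[C@@H](c3c2[C@@:6]([N:2]2CCCC2)([OH:5])OCC(F)(F)F)C)=S)cc1.[n:4]1cccc[c:11]1[OH:7]`.

The change drawn is a proton relay by way of 2-pyridone which converts a zwitterionic tetrahedral adduct into the neutral one.

What can be read off the drawing? In the substrate, C6 carries O5, which bears a formal negative charge. The same carbon carries the trifluoroethoxy group and N2, which bears H2 and a formal positive charge. The pyridone brings H4 on N4, and O7 on C11. Between the two sides, O5-H4 and H2-O7 form, while N2-H2 and N4-H4 break.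

How low should the barrier be? The forecaster reasoned that the oxide on O5 would be a far stronger base than the pyridone oxygen. It expected the reactants to lie tightly bound, with N4-H4 noticeably stretched by that oxide. The forecaster concluded that the barrier would be very low, essentially the cost of reorganising the cyclic array of the two molecules.

What should the two moving protons look like at the transition state? The forecaster expected H4 to sit near the middle of its transfer, with N4-H4 clearly stretched. It reasoned that protonating neutral pyridone at O7 would be unfavourable until the ring had gained negative charge. H2 should therefore belong mainly to N2, and the forming H2-O7 bond should be long.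

Now the energies. Barriers count from the reactant-side minimum, as gas-phase electronic energy, except where stated; in that minimum the molecules lie together as one complex. The origin of the energies and coordinates is OrbMol v2, a neural network potential. The step as drawn carries a reaction energy of 1.6 kcal/mol from one end of the path to the other, with the products together as one complex. For the climb, the calculation arrives at an 8.5 kcal/mol barrier. The blind forecast of 3.0 kcal/mol for the barrier was 5.5 kcal/mol too low. One starting conformer stands behind the barrier.

Next come the bonds themselves. The bond orders are of Wiberg's kind, computed with GFN2-xTB. Around H4, the saddle point has an O5-H4 bond order of 0.56 at the saddle point and an N4-H4 bond order of 0.29. Around H2, the same structure has an N2-H2 bond order of 0.62 and an H2-O7 bond order of 0.26. At C6 it shows a C6-O5 bond order of 1.09 and a C6-N2 bond order of 0.85. On the pyridone ring, the matching entry is an O7-C11 bond order of 1.33.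

What do the distances say about H4? The reactant has an N4-H4 distance of 1.03 Å at the start of the path. The optimised saddle point shows N4-H4 measuring 1.42 Å in the transition structure. The forecast of 1.30 Å for N4-H4 came out 0.12 Å too short. On the oxygen side of this proton, the same structure shows O5-H4 of length 1.10 Å in the transition state, and the product has O5-H4 measuring 1.00 Å at the end of the path.

And the distances around H2? The reactant has N2-H2 measuring 1.03 Å at the path's start, and the saddle point has N2-H2 measuring 1.14 Å at the transition state. On the pyridone side, the product has H2-O7 at 0.99 Å at the path's product end, and the saddle point has an H2-O7 separation of 1.40 Å in the transition structure. The guess of 1.45 Å for H2-O7 was 0.05 Å too long. The potential was built to copy ωB97M-V with def2-TZVPD. The energy of the saddle point was lowered by three tenths of a kcal/mol, to agree with DFT on similar steps.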